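The bonds at issue in `O=C[C:4]1=[C:3](c2ccccc2)[CH2:8][O:7][C:2](=O)[CH2:6]1>>O=C[C:4]([C:3](c1ccccc1)=[CH2:8])=[CH2:6].O=[C:2]=[O:7]` are C6-C2 and C8-O7, and both of them break. As drawn, from left to right, this step is a retro-hetero-Diels-Alder loss of carbon dioxide from a 3,6-dihydro-2-pyranone to a diene. The reactant is a cyclic ester with a six-membered ring, in which C2, O7, C8, C3, C4 and C6 stand in that sequence and a double bond is drawn between C4 and C3. C2 is the carbonyl carbon of the ester, and it bears an exocyclic oxygen that carries no label. O7 is the ring oxygen. C6-C2 ties a methylene carbon to that carbonyl carbon, and C8-O7 ties a second methylene carbon to the ring oxygen. With both bonds gone, the ring is cut at two places and the molecule falls into two fragments. One fragment holds C2, O7 and the exocyclic oxygen: this is carbon dioxide, and in it O7-C2 rises to a double bond. The other fragment holds C6, C4, C3 and C8 as an open chain: this is the diene. In the diene, C6-C4 rises to a double bond, C3-C8 rises to a double bond, and C4-C3 drops to a single bond. No bond joins a pair of atoms that stood apart in the reactant. C4 bears a formyl group and C3 bears a phenyl group. C6 and C8 each carry two hydrogens, and in the diene they are its two methylene ends. A single level serves throughout, B3LYP-D3(BJ)/def2-SVP in the gas phase, for geometries and harmonic frequencies too; the two reaction energies told here are taken between the separate, relaxed molecules of the two sides, as the product side's energy less the reactant side's; in this class one molecule becomes two; free energies are for ideal gases at 298.15 K, each species at 1 atm. A correction of -14.8 kcal/mol leads from this step's reaction energy of 6.1 kcal/mol in electronic energy to -8.7 kcal/mol in free energy. By itself the entropy term is -12.2 kcal/mol: each of the two products has translation and rotation of its own, where the one reactant had a single share; the remaining -2.6 kcal/mol of the correction comes from zero-point energy and thermal enthalpy. Taking every class together, over 8,144 computed steps in which one molecule becomes two, none larger than 24 non-hydrogen atoms, the median of the corrections is -15.1 kcal/mol and four in five fall between -17.1 kcal/mol and -13.3 kcal/mol; where no class is known, take 15.1 kcal/mol off the electronic reaction energy and keep a margin of 2.0 kcal/mol. That margin comes from the steps counted, most of which lose a small molecule, and does not hold for every class: many steps that split a molecule take off about 18 kcal/mol. In this one class 492 steps are counted: median correction -14.5 kcal/mol, four fifths of them between -15.2 kcal/mol and -13.7 kcal/mol; this step's own correction lies inside that range. The finer rule puts the reaction energy in free energy of a further step of the class at its electronic reaction energy less 14.5 kcal/mol, margin 0.8 kcal/mol (how far that range reaches from its median); what the margin covers is the correction's spread, not the error of a reaction energy. For this step the count of molecules alone leads to -9.0 kcal/mol, the calculation to -8.7 kcal/mol: a gap of 0.3 kcal/mol, inside the count's margin of 2.0 kcal/mol. The class's rule, worked likewise: 6.1 kcal/mol less 14.5 kcal/mol gives -8.4 kcal/mol, 0.3 kcal/mol from the computed -8.7 kcal/mol, inside the class's margin of 0.8 kcal/mol; here the two rules come equally near.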